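`O=c1o[cH:2][cH:7][cH:5][cH:8]1.[CH:6]#[CH:1]>>O=C1O[C@H:2]2[CH:7]=[CH:5][C@@H:8]1[CH:6]=[CH:1]2`

`O=c1o[cH:2][cH:7][cH:5][cH:8]1.c1coc([C:1]#[CH:6])c1>>O=C1O[C@H:2]2[CH:7]=[CH:5][C@@H:8]1[CH:6]=[C:1]2c1ccco1`

As drawn, from left to right, either reaction is a Diels-Alder reaction of a 2-pyrone with an alkyne.

The single change between the two structures stands on the alkyne carbon C1: the hydrogen member has a hydrogen atom there, and the 2-furyl member has a furan ring joined through the ring carbon next to the furan oxygen. C1 gains a bond in the reaction, and the changed group therefore sits directly on a reacting atom. The diene partner is the same pyrone in both members, a six-membered ring of the ring oxygen, the carbonyl carbon and the four carbons C2, C7, C5 and C8. C2 is bonded to the ring oxygen, and C8 to the carbonyl carbon. The alkyne of the hydrogen member is ethyne, and that of the 2-furyl member is a terminal alkyne, with a hydrogen atom on C6. In both members, two bonds form, C8-C6 and C2-C1, and none breaks. C7-C2 drops to a single bond, as does C8-C5. C5-C7 rises to a double bond, and C6-C1 goes from a triple to a double bond. Each product is a bridged bicycle with C2 and C8 as bridgeheads, linked by three two-atom bridges: the ring oxygen with the carbonyl carbon, C7 with C5, and C1 with C6. In the product of the 2-furyl member, the furan ring stands on C1, next to the bridgehead C2.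

A gap is called only where it is larger than 1.0 kcal/mol; either member's barrier starts from the separated molecules; all barriers here are electronic energies in the gas phase; no structure is optimised anew for either level: the geometries are those of B3LYP-D3(BJ)/def2-SVP.

At B3LYP-D3(BJ)/def2-SVP, the hydrogen member has a barrier of 19.6 kcal/mol and the 2-furyl member one of 17.5 kcal/mol; between the two lies a gap of 2.1 kcal/mol, the 2-furyl member being the lower.

The hydrogen member's barrier stands at 22.3 kcal/mol and the 2-furyl member's at 21.0 kcal/mol at B3LYP-D3(BJ)/def2-TZVP: the 2-furyl member has the lower barrier, by 1.3 kcal/mol.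

From B3LYP-D3(BJ)/def2-SVP to B3LYP-D3(BJ)/def2-TZVP the hydrogen member's barrier moves by +2.7 kcal/mol and the 2-furyl member's by +3.5 kcal/mol; the 2-furyl member's barrier less the hydrogen member's makes a gap of -2.1 kcal/mol before the change and of -1.3 kcal/mol after, a move of 0.8 kcal/mol.

Taking the counted pairs of the class together, 533 pairs of 315 reactions, the same change of level moves a barrier by 3.7 kcal/mol in the median and a pair's gap by 0.5 kcal/mol, sizes without sign; eight of ten gaps move by 1.0 kcal/mol or less; of the 344 pairs whose gap is called at B3LYP-D3(BJ)/def2-SVP, the order at B3LYP-D3(BJ)/def2-TZVP is the same in 296, the reverse in none and too close to call in 48; the count takes in this pair too.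

When a further pair of the class is taken up, the gap at B3LYP-D3(BJ)/def2-TZVP is estimated as the gap at B3LYP-D3(BJ)/def2-SVP, plus or minus 1.0 kcal/mol in eight cases of ten; the barriers themselves move at least twice as far: 3.7 kcal/mol in the median against 0.5 kcal/mol; how true either level is lies outside these numbers.

Worked on this pair: a move of 0.8 kcal/mol, within the allowance of 1.0 kcal/mol; the order of the two holds, with the 2-furyl member the lower at B3LYP-D3(BJ)/def2-SVP as at B3LYP-D3(BJ)/def2-TZVP.

How often such an estimate holds was counted on some computed cases of the class; for further cases it may hold less often.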